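The whole step is here: `C[C@@H]1N(c2ccc(C#N)c3ccccc23)CC[C:1]1=[O:6].[IrH+:3]1<-2<-3<-4<-5(<-[c]6([c]2([c]5(C)[c]4(C)[c-]36C)C)C)<-[NH2:4]CC[N:5]1S(c1ccc(cc1)C)(=O)=O>>C[C@@H]1N(c2ccc(C#N)c3ccccc23)CC[C@@H:1]1[OH:6].[Ir+:3]1<-2<-3<-4<-5(<-[c-]6([c]2([c]5([c]4([c]63C)C)C)C)C)[NH:4]CC[N:5]1S(c1ccc(C)cc1)(=O)=O`. Walk in from the methyl of the ketone. It sits on a ring carbon bonded to both C1 and the ring nitrogen, and that nitrogen carries a naphthalene ring with a nitrile on it. Two methylene groups lead on from the nitrogen to C1, completing a five-membered ring, and C1 is the carbonyl carbon bonded to O6. In the second molecule, H3 sits on Ir3 and H4 sits on N4, and two methylene groups run from N4 to N5, both nitrogens being bonded to Ir3. An arrow in the drawing shows a ligand atom that lends electrons to the metal, and neighbouring carbons with arrows are held side-on as one unit. The ligands on Ir3 at the start include pentamethylcyclopentadienyl and a tosylated ethylenediamine. The origin of energies and coordinates is OrbMol v2 (a neural network potential). The charges drawn on the metal and on its ring cancel, and the complex is neutral. The drawing shows a transfer of two hydrogens, one from iridium and one from nitrogen, to a carbonyl group. As the drawing has it, C1-H3 and O6-H4 form, and Ir3-H3 and N4-H4 break. The two molecules lie together as one complex at the start and at the end.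

The forecaster was given the structures, the type of step, the method and a remark on the start, and no number. The forecaster read the iridium hydride as electron-rich, with the pentamethylcyclopentadienyl ring donating strongly, and took the tosyl group on N5 to make H4 on N4 fairly acidic. It reasoned that this pointed to a concerted outer-sphere transfer, with O6 hydrogen-bonded to H4 while H3 moved to C1. Strong bonding at the metal suggested a late departure of the hydride, yet H3 was still expected to run well ahead of H4, giving a saddle point like hydride delivery to a carbonyl already polarised by the hydrogen bond. The forecaster mistakenly took the strained five-membered ring to welcome the change of C1 to a tetrahedral centre, a change that in fact adds eclipsing strain in such a ring, and reasoned that the nitrile-bearing aryl group left the ring nitrogen donating little, which kept C1 electrophilic despite some hindrance from the neighbouring methyl. The forecaster judged from all this that the barrier was low, counted from a hydrogen-bonded start. For the overall energy, the forecaster weighed the gain from reducing the ketone against the cost of dehydrogenating the metal fragment, counted the amido product as helped by nitrogen donation into the metal and by the tosyl group, and settled on slightly uphill, near thermoneutral.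

Now the calculation. The hydride still bridges metal and carbon at the saddle point, nearer to carbon, while the proton is on the move. C1-H3 is 1.24 Å at the top and 1.09 Å at the finish, and O6-H4 is 0.98 Å at the finish. At the outset Ir3-H3 is 1.58 Å, at the top 1.86 Å. N4-H4 moves from 1.02 Å at the outset to 1.19 Å at the top. No length is given for O6-H4 at the saddle point, where the method is less sure. At the top O6-C1 stands at 1.32 Å; it is 1.21 Å at the outset and 1.41 Å at the finish. Ir3-N4 measures 2.09 Å at the top, against 2.14 Å at the outset and 1.97 Å at the finish. Ir3-N5 moves from 2.13 Å through 2.10 Å at the top to 2.01 Å. The angle N4-H4-O6 is 163° at the top. Now the verdict on the geometry. For C1-H3 in the transition state the guess came to 1.60 Å, 0.36 Å too long. The forecast of 1.72 Å for Ir3-H3 at the saddle lay 0.14 Å too short.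

OrbMol v2 was fitted to ωB97M-V/def2-TZVPD, and a small network taught at that level on similar steps corrected the electronic energies. Zero-point energy is left out of the electronic energies, while a hydrogen moves in this step. Counting starts at the starting form, with gas-phase electronic energy. The step carries a barrier that comes to 26.3 kcal/mol. The barrier starts from one arrangement and conformer of the partners, and a lower one is not ruled out. The guess for the barrier, 9.0 kcal/mol, proved 17.3 kcal/mol too low. Counted from the start, the final form is 9.3 kcal/mol higher. The final form then faces a return barrier of 17.0 kcal/mol. The guess for end minus start, 3.0 kcal/mol, turned out 6.3 kcal/mol too low.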